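Let us begin at the reactant end of the path, where every bond stands as drawn in `C[CH2:6][CH:3](N)[C:7](C)(C)[C:1](=O)O`. What do you see there? C3 carries the amino group, a hydrogen and an ethyl group, joined through its methylene carbon C6. Its neighbour C7 carries two methyl groups and the acid carbon C1.

Now write out the reaction in full: `C[CH2:6][CH:3](N)[C:7](C)(C)[C:1](=O)O>>C[C:7](C)=[CH:3]N.C[CH2:6][C:1](=O)O`. Compare the two sides atom by atom. On the right you have two molecules. One, `C[C:7](C)=[CH:3]N`, has the amino group on a carbon of a new double bond. The other, `C[CH2:6][C:1](=O)O`, is an acid that carries the ethyl group. What has moved? The ethyl group has left C3 and now stands on C1, and the acid group has left C7. So C6-C1 forms, C7-C1 breaks, C3-C6 breaks, and C7-C3 rises to a double bond. That makes one bond formed, two broken and one changed in order. What stays put? The amino group stays on C3, the two methyl groups stay on C7, and the two oxygens stay on C1. All four changing bonds run among the same four atoms: C1, C7, C3 and C6.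

What is open here? You have three questions to carry along. How high does the path climb? Where on it does the transition state lie? And do these bonds change together, or one after the other?

We need one convention for the walk: what follows is electronic energy at B3LYP-D3(BJ)/def2-SVP in the gas phase wherever nothing else is named, with each barrier counted from the minimum at the reactant end of the path. And one more: bond orders are Wiberg bond orders in the IAO basis.

Now walk with me up the path. Take a point on the climb and look at C6, the carbon that has to swap its partner C3 for C1. 26% into the stretch of the path in which the bonds change, the electronic energy at B3LYP-D3(BJ)/def2-SVP in the gas phase stands at 67.2 kcal/mol above the minimum at the reactant end of the path; C6-C1 is 2.23 Å long (bond order 0.16), C7-C1 is 1.52 Å long (0.91), C3-C6 is 2.25 Å long (0.57).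

Next, look for the summit. Where does the transition state lie? The transition state lies at 46% of the stretch of the path in which the bonds change, and judged by how far the bond changes have come, the transition state is central. The reacting atoms there, C1, C7, C3 and C6, form a ring of four atoms. How high is that summit? The calculation gives a barrier in electronic energy above the minimum at the reactant end of the path at B3LYP-D3(BJ)/def2-SVP in the gas phase that comes to 82.2 kcal/mol. Beside it stands a barrier in electronic energy above the minimum at the reactant end of the path at ωB97M-V/def2-TZVP//B3LYP-D3(BJ)/def2-SVP in the gas phase that comes to 85.0 kcal/mol.

And the third question, on how the bonds run against one another? Along the path the bonds change in one stage. Start with the two bonds that break: along the path C3-C6 changes before C7-C1. Then take the bond that forms: along the path C7-C1 lags behind C6-C1.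

Beyond the summit, turn your eye to C7-C1, the link between the two future molecules. 100% into the stretch of the path in which the bonds change, the electronic energy at B3LYP-D3(BJ)/def2-SVP in the gas phase stands at 35.4 kcal/mol above the minimum at the reactant end of the path; C6-C1 is 1.53 Å long (bond order 0.96), C7-C1 is 2.28 Å long (0.14), C3-C6 is 2.86 Å long (0.00). The point at 100% of that stretch is not the path's end: its energy stands 23.8 kcal/mol above the minimum at the product end of the path. For the step as a whole, the calculation finds an 11.6 kcal/mol reaction energy in electronic energy between the minima at the two ends of the path at B3LYP-D3(BJ)/def2-SVP in the gas phase.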